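`Cl[c:11]1[cH:6][cH:13][cH:1][c:10]([O:2][CH2:4][CH:8]=[CH2:3])[cH:9]1`

The case is a single aryl allyl ether, `Cl[c:11]1c[c:10]([O:2][CH2:4][CH:8]=[CH2:3])[cH:1][cH:13][cH:6]1`, in which the allyl group can be handed from oxygen to either of the two ring carbons next to the ether carbon C10. The whole change on path 1 is `Cl[c:11]1c[c:10]([O:2][CH2:4][CH:8]=[CH2:3])[cH:1][cH:13][cH:6]1>>Cl[C:11]1=C[C:10](=[O:2])[C@H:1]([CH2:3][CH:8]=[CH2:4])[CH:13]=[CH:6]1`. In paths 1 and 2 the bond C1-C3 forms at the ring carbon that has no chlorine-bearing neighbour, and the product is `[CH2:4]=[CH:8][CH2:3][C@@H:1]1[CH:13]=[CH:6][C:11](Cl)=C[C:10]1=[O:2]`. In paths 3 and 4 the bond C9-C3 forms at the ring carbon that lies between C10 and the chlorine-bearing C11; in the labels of these paths the ether is `Cl[c:11]1[cH:6][cH:13][cH:1][c:10]([O:2][CH2:4][CH:8]=[CH2:3])[cH:9]1`, and the products are `[CH2:4]=[CH:8][CH2:3][C@H:9]1[C:10](=[O:2])[CH:1]=[CH:13][CH:6]=[C:11]1Cl` and `[CH2:4]=[CH:8][CH2:3][C@@H:9]1[C:10](=[O:2])C=C[CH:6]=[C:11]1Cl`, which are mirror images; the ether is achiral, and each path gives both. In all four paths the bond O2-C4 breaks, and the allyl fragment arrives inverted, attached through C3 and ending in C4. The six reacting atoms form a ring at each transition state. That ring is a chair in paths 1 and 3 and a boat in paths 2 and 4. The fork is thus a double one: two sites of attack, and two shapes of the ring at each site.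

Three questions are open. How far have the two changing single bonds come at each saddle point? How high is each barrier from the common reactant? Which feature of the geometry goes along with the barrier?

The geometries come before any energy. The chair saddle point at the site remote from chlorine has C1-C3 at 2.21 Å and O2-C4 at 2.12 Å at the transition state of path 1. Its boat counterpart shows C1-C3 at 2.27 Å and O2-C4 at 2.20 Å at the transition state of path 2. At the site next to chlorine, the chair structure has C9-C3 at 2.20 Å and O2-C4 at 2.11 Å at the transition state of path 3, and the boat structure has C9-C3 at 2.26 Å and O2-C4 at 2.18 Å at the transition state of path 4.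

Lengths of unlike bonds do not by themselves tell which bond has changed further, and a common scale is needed: by bond order is meant the Wiberg bond order in the IAO basis, by charge the IAO charge, at B3LYP-D3(BJ)/def2-SVP. On that scale, O2-C4 is further along than C1-C3 at the transition state of path 1, and O2-C4 is further along than C1-C3 at the transition state of path 2. For the attack beside chlorine, O2-C4 is further along than C9-C3 at the transition state of path 3, and O2-C4 is further along than C9-C3 at the transition state of path 4. As to the place of the saddle point along the way from ether to dienone, the transition state is central in all four paths. The departing oxygen carries a charge of -0.45 e on O2 at the transition state of path 1 and a charge of -0.44 e on O2 at the transition state of path 3.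

Now the energies, for which a convention is stated once: energies are given in electronic energy at M06-2X/def2-TZVP//B3LYP-D3(BJ)/def2-SVP in the gas phase, unless something else is named, and a barrier is counted from the reactant at its lowest located minimum. The four computed barriers stand as follows, in rising order of the barrier in electronic energy above the reactant at its lowest located minimum at M06-2X/def2-TZVP//B3LYP-D3(BJ)/def2-SVP in the gas phase: path 3, 39.9 kcal/mol, and path 1, 40.9 kcal/mol, about the same; path 4, 44.9 kcal/mol, and path 2, 45.8 kcal/mol, about the same. The series spans a range of 5.9 kcal/mol between the lowest and the highest value of the barrier in electronic energy above the reactant at its lowest located minimum at M06-2X/def2-TZVP//B3LYP-D3(BJ)/def2-SVP in the gas phase in the series. For the two chair structures, the barrier in electronic energy above the reactant at its lowest located minimum at M06-2X/def2-TZVP//B3LYP-D3(BJ)/def2-SVP in the gas phase of path 3 and that of path 1 lie 1.0 kcal/mol apart, which counts as about the same. On the choice between the two sites, path 3 and path 1 lie too close to name a winner. Within the site next to chlorine, where chair and boat can be set against each other, the barrier in electronic energy above the reactant at its lowest located minimum at M06-2X/def2-TZVP//B3LYP-D3(BJ)/def2-SVP in the gas phase of path 3 lies 5.0 kcal/mol below that of path 4. The products all contain a ring carbon that has become tetrahedral, and the energy balance of the step is the next item: the calculation places the four, in rising order of the reaction energy in electronic energy between the separate, relaxed molecules of the two sides at M06-2X/def2-TZVP//B3LYP-D3(BJ)/def2-SVP in the gas phase: path 4, 10.6 kcal/mol, and path 3, 10.7 kcal/mol, and path 1, 11.5 kcal/mol, and path 2, 11.5 kcal/mol, about the same. The small gap between the mirror-image products of the attack beside chlorine can only come from the conformers computed.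

What remains is the geometry of the breaking bond across the series. Set side by side, the four saddle points give, in rising order of the length of O2-C4 at the transition state: path 3, 2.11 Å, and path 1, 2.12 Å, about the same; path 4, 2.18 Å, and path 2, 2.20 Å, about the same. Does the O2-C4 distance at the transition state go along with the barrier here? Among the four paths, in every pair that differs in both, the lower barrier in electronic energy above the reactant at its lowest located minimum at M06-2X/def2-TZVP//B3LYP-D3(BJ)/def2-SVP in the gas phase goes with the shorter O2-C4 distance at the transition state.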